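`CN(C)C(=O)[CH:3]=[N+:5]=[N-:6].C1CC1[C:8]#[CH:4]`

In the diazo compound, C3 carries one hydrogen and the carbonyl carbon of a dimethylamide group, and it is doubly bonded to N5, which carries the formal positive charge; N6, at the open end, carries the formal negative charge. In the alkyne, C8 carries a cyclopropyl ring and C4 carries one hydrogen. The step as drawn is `CN(C)C(=O)[CH:3]=[N+:5]=[N-:6].C1CC1[C:8]#[CH:4]>>CN(C)C(=O)[C@H:3]1[N:5]=[N:6][CH:4]=[C:8]1C1CC1`. As drawn, from left to right, this step is a 1,3-dipolar cycloaddition of a diazo compound to an alkyne.

Two new bonds form in the drawing: C3-C8 joins the carbon bearing the amide to the alkyne carbon bearing the cyclopropyl ring, and N6-C4 joins the open end of the nitrogen chain to the alkyne carbon bearing hydrogen. C3-N5 drops to a single bond. C8-C4, drawn triple in the alkyne, stands double in the drawn product. The product is drawn with a five-membered ring of three carbons and two nitrogens, with both formal charges gone. The dimethylamide group and the cyclopropyl ring stay as substituents on that ring.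

Two conventions hold for all that comes next. Unless the sentence names something else, read every energy as electronic energy at B3LYP-D3(BJ)/def2-SVP in the gas phase and every barrier as measured from the complex of the two partners. By bond order is meant the Wiberg bond order in the IAO basis.

Where on the path does the transition state lie? The transition state is reached at 32% of the stretch of the path in which the bonds change. Look at C3-C8 and N6-C4 at that place. Once 32% of the stretch of the path in which the bonds change lies behind, the electronic energy at B3LYP-D3(BJ)/def2-SVP in the gas phase has come to 20.7 kcal/mol above the complex of the two partners; C3-C8 measures 2.22 Å (bond order 0.31), N6-C4 measures 2.27 Å (0.29).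

How high does that transition state stand? The step has a 20.7 kcal/mol barrier in electronic energy above the complex of the two partners at B3LYP-D3(BJ)/def2-SVP in the gas phase. Beside it stands a 23.3 kcal/mol barrier in electronic energy above the complex of the two partners at ωB97M-V/def2-TZVP//B3LYP-D3(BJ)/def2-SVP in the gas phase.

How far have the two forming bonds come at the transition state? At the transition state the two forming bonds stand, on average, at 28% of their change in bond order; under 40% counts as early and over 60% as late, so it is early; the per cent of the stretch measures something else, the place on the way.

The transition state has the reacting atoms in a ring of five atoms. Its form is s-trans: the non-reacting carbonyl group on C3 has its oxygen on the side of its bond to C3 away from the double bond C3-N5. The path has a single stage.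

Now look again at C3-C8 and N6-C4, the two new bonds of the ring. Once 96% of the stretch of the path in which the bonds change lies behind, the electronic energy at B3LYP-D3(BJ)/def2-SVP in the gas phase has come to 33.4 kcal/mol below the complex of the two partners; C3-C8 measures 1.54 Å (bond order 0.97), N6-C4 measures 1.56 Å (1.02). From the point at 96% of that stretch the energy has 10.8 kcal/mol yet to fall to the minimum at the product end of the path. The calculation finds a reaction energy that comes to -44.2 kcal/mol in electronic energy between the minima at the two ends of the path at B3LYP-D3(BJ)/def2-SVP in the gas phase.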